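`C[B:9](C)[C@H:7]1[CH:8]=[CH:6][CH:2]=[C:1]1C1CC1>>C[B:9](C)[C@@H:8]1[CH:7]=[C:1](C2CC2)[CH:2]=[CH:6]1`

`C[B:9](C)[C@H:7]1[CH:8]=[CH:6][CH:2]=[C:1]1c1ccc(C#N)cc1>>C[B:9](C)[C@@H:8]1[CH:7]=[C:1](c2ccc(C#N)cc2)[CH:2]=[CH:6]1`

Each of the two reactions drawn here, read from left to right, is a [1,5]-sigmatropic shift of a boryl group around a cyclopentadiene ring.

What stays the same in both reactions is the core: a five-membered carbon ring with two double bonds and one saturated carbon, and on that saturated carbon a dimethylboryl group. The cyclopropyl member and the 4-cyanophenyl member share their labels. C7 is the saturated carbon, bearing B9 and one hydrogen. Going round the ring from C7, the atoms run C8, C6, C2, C1 and back to C7, with double bonds drawn between C8 and C6 and between C2 and C1.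

In each reaction B9-C8 forms and B9-C7 breaks. In the ring, C7-C1 rises to a double bond and C6-C2 rises to a double bond; C8-C6 drops to a single bond and C2-C1 drops to a single bond.

The one group that changes sits on C1. The cyclopropyl member has a cyclopropyl ring there, and the 4-cyanophenyl member has a phenyl ring with a cyano group opposite its point of attachment. C1 is in neither bond that forms or breaks. It is bonded directly to C7, the atom that loses boron, and C7 is bonded to C8, the atom that gains it.

Each product is an isomer of its reactant: C8 is now the saturated carbon, bearing B9 and one hydrogen, and the varied group stays on C1, with C7 standing between C1 and C8.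

The zero of both barriers is the reactant at its lowest located minimum; gaps of 1.0 kcal/mol or less are left uncalled; all barriers here are electronic energies from one level, B3LYP-D3(BJ)/def2-SVP; no structure is optimised anew in the solvent model: the geometries are the gas-phase ones. In the gas phase, the cyclopropyl member has a barrier of 3.6 kcal/mol and the 4-cyanophenyl member one of 5.3 kcal/mol; the cyclopropyl member's is the lower by 1.7 kcal/mol. In a conductor-like polarizable continuum model of acetonitrile one finds a barrier of 3.7 kcal/mol for the cyclopropyl member and of 5.6 kcal/mol for the 4-cyanophenyl member; the gap is 1.9 kcal/mol, and the lower barrier is the cyclopropyl member's. The barriers move by +0.1 kcal/mol for the cyclopropyl member and by +0.3 kcal/mol for the 4-cyanophenyl member between the gas phase and the conductor-like model of acetonitrile; with its sign, as the 4-cyanophenyl member's barrier less the cyclopropyl member's, the gap reads +1.7 kcal/mol and then +1.9 kcal/mol: a move of 0.2 kcal/mol. Over 71 counted pairs, made of 53 reactions of this class, a barrier's move has a median size of 0.1 kcal/mol, a gap's move one of 0.2 kcal/mol, and eight of ten gaps move by no more than 0.9 kcal/mol; among the 45 pairs with a called gap in the gas phase the order is the same in the conductor-like model of acetonitrile for 30, the other way round for none and too close to call for 15; the count holds this pair too. When a further pair of the class is taken up, the gap in the gas phase carries over to the conductor-like model of acetonitrile as it is, within 0.9 kcal/mol in eight cases of ten; a barrier by itself moves by 0.1 kcal/mol in the median, no further than a gap (0.2 kcal/mol); these numbers leave aside how near the continuum model comes to the truth. With 0.2 kcal/mol, the move of this pair's gap lies within the 0.9 kcal/mol that eight of ten keep; and the order stands: the lower barrier is the cyclopropyl member's in the gas phase and in the conductor-like model of acetonitrile.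

How often such an estimate holds was counted on some computed cases of the class; for further cases it may hold less often.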